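The bonds to make and break are read off `C/[C:4](=[N:9]\O)[O:6][CH:7]=O>>C[C:4]([N:9](O)[CH:7]=O)=[O:6]`: C7-N9 forms and C7-O6 breaks. A class here gathers steps in which the same bonds change; in this step a carbon-nitrogen bond forms, a carbon-oxygen bond breaks, a carbon-oxygen single bond becomes a double bond and a carbon-nitrogen double bond becomes a single bond; its fellow members are steps that start from one molecule, from two public data sets, recomputed here. Membership goes by the changing bonds and by which of them share an atom, not by what else the molecule bears; the largest member has 9 non-hydrogen atoms. The reactant, `C/[C:4](=[N:9]\O)[O:6][CH:7]=O`, is one open-chain molecule of seven non-hydrogen atoms. C4 bears a methyl group, a double bond to N9 and a single bond to O6. N9 carries a hydroxyl group, drawn on the same side of that double bond as the methyl group and across from O6. O6 links C4 to C7, a formyl carbon with one hydrogen and a doubly bonded oxygen of its own. C4-O6 rises to a double bond, and C4-N9 drops to a single bond. At the saddle point, C4, O6, C7 and N9 form a ring of four atoms. In the product, `C[C:4]([N:9](O)[CH:7]=O)=[O:6]`, N9 bears the formyl group through the new bond to C7, and C4 is now an acetyl carbon with O6 as its carbonyl oxygen. Barriers from the minimum at the reactant end of the path, in electronic energy, in the gas phase, on geometries optimised at B3LYP-D3(BJ)/def2-SVP. -2.5 kcal/mol: by so much this step's barrier moves from M06-2X/def2-TZVP, 29.9 kcal/mol, to ωB97M-V/def2-TZVP, 27.4 kcal/mol. For that change the class's median is -2.9 kcal/mol over 50 steps computed alike; eight of ten lie between -4.6 kcal/mol and -2.2 kcal/mol; this step lies inside that span. A next step of this class computed alike: its barrier at M06-2X/def2-TZVP plus the class's median, give or take 1.7 kcal/mol, is what to expect at ωB97M-V/def2-TZVP: it held in eight of ten or more of these steps. Taken as it is, this step's barrier at M06-2X/def2-TZVP misses the one at ωB97M-V/def2-TZVP by 2.5 kcal/mol; once the median is added the distance is 0.4 kcal/mol (the sum: 27.0 kcal/mol): within the allowance. This step is one of the 50 steps counted.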